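The diene `[CH2:5]=[CH:4]/[CH:2]=[CH:1]/c1ccco1` carries a furan ring on C1, while its other end, C5, is an unsubstituted methylene. In the partner `N#C/[CH:3]=[CH:8]/Cl` the cyano group sits on C3 and the chlorine on C8. The labelled reaction is `c1coc(/[CH:1]=[CH:2]/[CH:4]=[CH2:5])c1.N#C/[CH:3]=[CH:8]/Cl>>N#C[C@H:3]1[C@H:1](c2ccco2)[CH:2]=[CH:4][CH2:5][C@@H:8]1Cl`.

Which bonds must change? C1-C3 forms and C5-C8 forms, so a cyclohexene ring closes. C2-C1 drops to a single bond, C5-C4 drops to a single bond, C8-C3 drops to a single bond, and C4-C2 rises to a double bond. The reacting atoms form a ring of six atoms at the transition state, and the path treated is the exo one.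

How high would the barrier be, judged from the structures alone? The forecaster reasoned that the furan ring acts as a donor on the diene and the cyano group as an acceptor on the partner. It reasoned that this pairing should make a thermal ring closure reasonably easy. The chlorine was thought to hamper the approach mildly.

And the energy of reaction? The forecaster argued that trading two pi bonds for two sigma bonds should release much energy. It thought that the conjugation given up on both partners would trim this gain somewhat.

A convention comes next: barriers are counted from the separated molecules; unless something else is named they are given in electronic energy, in the gas phase, at ωB97M-V/def2-TZVP//B3LYP-D3(BJ)/def2-SVP.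

For the saddle point the calculation finds a barrier in electronic energy above the separated molecules at ωB97M-V/def2-TZVP//B3LYP-D3(BJ)/def2-SVP in the gas phase that comes to 18.1 kcal/mol. The blind forecast of 22.0 kcal/mol for the barrier in electronic energy above the separated molecules at ωB97M-V/def2-TZVP//B3LYP-D3(BJ)/def2-SVP in the gas phase lies 3.9 kcal/mol over the calculated value.

Across the ring closure the products lie at a -42.8 kcal/mol reaction energy in electronic energy between the separate, relaxed molecules of the two sides at ωB97M-V/def2-TZVP//B3LYP-D3(BJ)/def2-SVP in the gas phase. On that quantity, the blind forecast of -35.0 kcal/mol for the reaction energy in electronic energy between the separate, relaxed molecules of the two sides at ωB97M-V/def2-TZVP//B3LYP-D3(BJ)/def2-SVP in the gas phase lies 7.8 kcal/mol over the calculated value.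

What do other levels make of the same geometries? Side by side, the barrier in electronic energy above the separated molecules in the gas phase, always with the saddle point and the minima on both sides as optimised at B3LYP-D3(BJ)/def2-SVP, comes to 10.7 kcal/mol at B3LYP-D3(BJ)/def2-SVP, 14.1 kcal/mol at B3LYP-D3(BJ)/def2-TZVP, 14.6 kcal/mol at M06-2X/6-311+G(d,p), 9.1 kcal/mol at PBE0-D3(BJ)/def2-SVP and 18.1 kcal/mol at ωB97M-V/def2-TZVP.

Each can be set against the level of the geometry. In electronic energy in the gas phase, the change from B3LYP-D3(BJ)/def2-SVP to B3LYP-D3(BJ)/def2-TZVP//B3LYP-D3(BJ)/def2-SVP raises the barrier, counted from the separated molecules, by 3.4 kcal/mol. In electronic energy in the gas phase, the change from B3LYP-D3(BJ)/def2-SVP to M06-2X/6-311+G(d,p)//B3LYP-D3(BJ)/def2-SVP raises the barrier, counted from the separated molecules, by 3.8 kcal/mol. In electronic energy in the gas phase, the change from B3LYP-D3(BJ)/def2-SVP to PBE0-D3(BJ)/def2-SVP//B3LYP-D3(BJ)/def2-SVP lowers the barrier, counted from the separated molecules, by 1.6 kcal/mol.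

What does a surrounding medium do? For toluene, going from the gas phase to the SMD (solvation model based on density) continuum model of toluene at B3LYP-D3(BJ)/def2-SVP, in electronic energy, moves the barrier, counted from the separated molecules, by 0.4 kcal/mol, which counts as about the same. For acetonitrile, going from the gas phase to the SMD (solvation model based on density) continuum model of acetonitrile at B3LYP-D3(BJ)/def2-SVP, in electronic energy, moves the barrier, counted from the separated molecules, by 0.2 kcal/mol, which counts as about the same.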